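`c1ccc([NH2+:3][BH3-:1])cc1.O=[C:8]=[O:5]`

The nitrogen N3 carries a phenyl ring, the hydrogen H3, one further hydrogen and the boron B1. B1 in turn bears H1 and two further hydrogens, and the drawing places a formal positive charge on N3 and a formal negative charge on B1. In the second reactant C8 stands between two oxygens, each joined to it by a double bond, and O5 is one of them. The step as drawn is `c1ccc([NH2+:3][BH3-:1])cc1.O=[C:8]=[O:5]>>c1ccc([NH:3][BH2:1])cc1.O=[CH:8][OH:5]`. The step drawn here, read from left to right, is a transfer of two hydrogens from an amine borane to carbon dioxide.

Reading across the arrow, two bonds must break, H3-N3 and B1-H1, and two must form, H3-O5 and H1-C8. H1 leaves boron for C8, and H3 leaves nitrogen for O5, two atoms that are directly bonded to each other. C8-O5 drops to a single bond, while the other oxygen stays doubly bonded to C8. Both products are neutral as drawn, and the phenyl ring stays on N3 on both sides of the arrow.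

The saddle point and the minima on both sides were optimised at B3LYP-D3(BJ)/def2-SVP in the gas phase, and every other level named below is a single point on those geometries. How high is the barrier of this step? What does each single point give for this saddle point? What reaction energy belongs to each level? And how large is each shift?

Throughout, energies are given in electronic energy at B3LYP-D3(BJ)/def2-SVP in the gas phase, unless something else is named, and a barrier is counted from the separated molecules. For this saddle point the calculation finds a barrier in electronic energy above the separated molecules at B3LYP-D3(BJ)/def2-SVP in the gas phase that comes to 13.8 kcal/mol. Next in the series stands a barrier in electronic energy above the separated molecules at B3LYP/def2-SVP//B3LYP-D3(BJ)/def2-SVP in the gas phase that comes to 17.7 kcal/mol. The series closes with a barrier in electronic energy above the separated molecules at PBE0-D3(BJ)/def2-SVP//B3LYP-D3(BJ)/def2-SVP in the gas phase that comes to 12.0 kcal/mol.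

Now the reaction energies. The step as drawn comes with a reaction energy in electronic energy between the separate, relaxed molecules of the two sides at B3LYP-D3(BJ)/def2-SVP in the gas phase that comes to -5.7 kcal/mol. The series continues with a reaction energy in electronic energy between the separate, relaxed molecules of the two sides at B3LYP/def2-SVP//B3LYP-D3(BJ)/def2-SVP in the gas phase that comes to -6.9 kcal/mol. Its last entry is a reaction energy in electronic energy between the separate, relaxed molecules of the two sides at PBE0-D3(BJ)/def2-SVP//B3LYP-D3(BJ)/def2-SVP in the gas phase that comes to -5.2 kcal/mol.

What remains is the size of each shift in the barrier. At B3LYP-D3(BJ)/def2-SVP, in electronic energy, the D3(BJ) dispersion term lowers the barrier, counted from the separated molecules, by 4.0 kcal/mol. For the last level of the series, in electronic energy in the gas phase, the change from B3LYP-D3(BJ)/def2-SVP to PBE0-D3(BJ)/def2-SVP//B3LYP-D3(BJ)/def2-SVP lowers the barrier, counted from the separated molecules, by 1.8 kcal/mol.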